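What sits on the reacting atoms? In `Fc1ccccc1[C:5](/[CH:8]=[CH:7]\[CH:3]=[CH2:1])=[O:9]` the carbonyl carbon C5 carries the ortho-fluorophenyl ring and the oxygen O9. From C5 a chain runs through C8, C7 and C3 to the methylene end C1, and the double bond between C7 and C8 is drawn cis. In `Fc1ccccc1[C:5]1=[CH:8][CH:7]=[CH:3][CH2:1][O:9]1` O9 and C1 are joined, so a ring of six atoms stands in the drawn product. C1-O9 forms. C5-O9 drops to a single bond, as do C1-C3 and C7-C8, while C8-C5 rises to a double bond and so does C3-C7.

What would one expect before any number is known? The forecaster pictured a six-electron pericyclic closure in which nothing has to isomerise. It reasoned that the lowest conformer of the reactant would turn its carbonyl away from the diene terminus, so that some conformational energy should be paid on top of the closure itself. The forecaster thought the aryl group would stabilise both sides about equally. It argued that a strong carbonyl and extended conjugation would be traded for a new single bond to oxygen and a cyclic enol ether, so the product should lie only slightly below the reactant.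

Which barrier is meant has to be settled before any value: barriers are counted from the reactant at its lowest located minimum; unless something else is named they are given in electronic energy, in the gas phase, at ωB97M-V/def2-TZVP//B3LYP-D3(BJ)/def2-SVP. For the closure the calculation finds a barrier in electronic energy above the reactant at its lowest located minimum at ωB97M-V/def2-TZVP//B3LYP-D3(BJ)/def2-SVP in the gas phase that comes to 22.5 kcal/mol. On that height, the blind forecast of 24.0 kcal/mol for the barrier in electronic energy above the reactant at its lowest located minimum at ωB97M-V/def2-TZVP//B3LYP-D3(BJ)/def2-SVP in the gas phase lies 1.5 kcal/mol over the calculated value and counts as a hit. As for the balance between the two sides, the blind forecast of -3.0 kcal/mol for the reaction energy in electronic energy between the separate, relaxed molecules of the two sides at ωB97M-V/def2-TZVP//B3LYP-D3(BJ)/def2-SVP in the gas phase lies 0.1 kcal/mol over the calculated value and counts as a hit.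

What does the kind of energy do to the number? With vibrations at their lowest level counted in, going from electronic energy to electronic energy with zero-point energy at B3LYP-D3(BJ)/def2-SVP in the gas phase moves the barrier, counted from the reactant at its lowest located minimum, by 0.2 kcal/mol, which counts as about the same. With the thermal terms counted in as well, going from electronic energy to enthalpy at B3LYP-D3(BJ)/def2-SVP in the gas phase moves the barrier, counted from the reactant at its lowest located minimum, by 1.0 kcal/mol, which counts as about the same. The free energy of activation is the difference in free energy between the saddle point and the reactant, and it is the quantity that enters a rate. Here going from electronic energy to free energy (harmonic, 1 atm) at B3LYP-D3(BJ)/def2-SVP in the gas phase raises the barrier, counted from the reactant at its lowest located minimum, by 1.3 kcal/mol. If the low modes are treated otherwise, going from electronic energy to free energy (low modes after Grimme, 1 atm) at B3LYP-D3(BJ)/def2-SVP in the gas phase moves the barrier, counted from the reactant at its lowest located minimum, by 0.8 kcal/mol, which counts as about the same. At the other standard state the closure has a barrier in free energy (harmonic, 1 M) above the reactant at its lowest located minimum at ωB97M-V/def2-TZVP//B3LYP-D3(BJ)/def2-SVP in the gas phase that comes to 23.8 kcal/mol.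

What do other levels say of the same geometries? Side by side, with the saddle point and the minima on both sides kept as optimised at B3LYP-D3(BJ)/def2-SVP, the barrier in electronic energy above the reactant at its lowest located minimum in the gas phase comes to 21.6 kcal/mol at B3LYP-D3(BJ)/def2-SVP, 21.5 kcal/mol at B3LYP-D3(BJ)/6-31G(d), 20.1 kcal/mol at PBE0-D3(BJ)/def2-TZVP, 23.4 kcal/mol at ωB97X-D/6-311+G(d,p) and 22.5 kcal/mol at ωB97M-V/def2-TZVP. And a surrounding medium? For the polar one, going from the gas phase to the SMD (solvation model based on density) continuum model of acetonitrile at B3LYP-D3(BJ)/def2-SVP, in electronic energy, moves the barrier, counted from the reactant at its lowest located minimum, by 0.1 kcal/mol, which counts as about the same. For the other, going from the gas phase to the SMD (solvation model based on density) continuum model of toluene at B3LYP-D3(BJ)/def2-SVP, in electronic energy, moves the barrier, counted from the reactant at its lowest located minimum, by 0.1 kcal/mol, which counts as about the same.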